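The reaction as drawn is `C[C:3](C)=[N+:1](c1cccc(F)c1)[BH3-:7]>>C[CH:3](C)[N:1](c1cccc(F)c1)[BH2:7]`, and the groups at its reacting atoms can be read from the two sides: two methyl groups sit on C3, while N1 carries B7 and a phenyl ring with one fluorine meta to N1. The step drawn here, read from left to right, is a hydride shift from boron to carbon in the Lewis adduct of a borane and an imine. The step starts from the Lewis adduct of the borane and the imine, and the B-N bond stays; the saddle point and the path are computed here for that adduct alone, in the gas phase. The reactant, `C[C:3](C)=[N+:1](c1cccc(F)c1)[BH3-:7]`, has C3 double-bonded to N1, with a formal positive charge on N1 and a formal negative charge on B7, which bears three hydrogens, H7 among them. H7 passes from B7 to C3: the B7-H7 bond breaks and the H7-C3 bond forms. C3-N1 drops to a single bond. In the product, `C[CH:3](C)[N:1](c1cccc(F)c1)[BH2:7]`, C3 has four single bonds, and N1 is drawn with three, to C3, to B7 and to the ring. Both N1 and B7 are formally neutral in this structure, and B7 bears two hydrogens. One level serves throughout, B3LYP-D3(BJ)/def2-SVP, and the energies are electronic; the zero of every barrier is the reactant at its lowest located minimum; every structure stays as optimised in the gas phase; a solvent model changes the energy alone. In the gas phase this step's barrier is 25.3 kcal/mol; in a conductor-like polarizable continuum model of toluene it is 26.9 kcal/mol, a shift of +1.6 kcal/mol with the change of medium. With 108 steps of this class counted, eight of ten shifts lie from +1.0 kcal/mol to +1.8 kcal/mol, around a median of +1.4 kcal/mol; this step is one of the counted; it lies within that span. Should a further step of the class come up, its barrier in the gas phase plus 1.4 kcal/mol stands for the one in the conductor-like model of toluene, the margin being 0.4 kcal/mol, the farthest that the span runs from its median; no error of a continuum model is in that margin, only the spread of the shift. This step's barrier by the rule is 25.3 kcal/mol plus 1.4 kcal/mol, which is 26.7 kcal/mol, beside 26.9 kcal/mol computed in the conductor-like model of toluene, so that 0.2 kcal/mol lies between the two, inside the margin; the barrier in the gas phase, left as it is, lies 1.6 kcal/mol from the value computed in the conductor-like model of toluene.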